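What does "the barrier" of this step mean, and how high is it?

Start with the structures as drawn: `C[C:8](=[CH2:3])[C:1](F)=[CH2:4].c1cc(C[CH:7]=[O:9])co1>>C[C:8]1=[C:1](F)[CH2:4][O:9][C@H:7](Cc2ccoc2)[CH2:3]1`. On the diene, C8 carries a methyl group and C1 carries a fluorine, and each of these atoms is double-bonded to a methylene end, C3 and C4. On the aldehyde, C7 is double-bonded to O9 and carries a methylene link to a furan ring. C3-C7 and C4-O9 form. C8-C1 rises to a double bond, while C3-C8, C1-C4 and C7-O9 each drop to a single bond. The new ring in the product has six members. As drawn, from left to right, this step is a hetero-Diels-Alder reaction of a diene with a heterodienophile.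

The forecaster reasoned that the aldehyde should be a poorer partner than an alkene because it carries only an alkyl substituent. The forecaster thought that the methyl group and the fluorine would make the diene modestly electron rich. The forecaster reasoned that the fluorine should steady a partial positive charge on the neighbouring carbon and lower the barrier somewhat. The forecaster reasoned that turning a carbon-carbon pi bond and the carbonyl pi bond into two new single bonds should release energy. It thought the release would be smaller than for an all-carbon analogue because the strong carbonyl pi bond would be lost.

Now we need a convention for the numbers: unless something else is named, an energy here is an electronic energy at ωB97M-V/def2-TZVP on geometries from B3LYP-D3(BJ)/def2-SVP in the gas phase and a barrier is counted from the separated molecules. On that footing the saddle point has a 26.6 kcal/mol barrier in electronic energy above the separated molecules at ωB97M-V/def2-TZVP//B3LYP-D3(BJ)/def2-SVP in the gas phase. The blind forecast of 25.0 kcal/mol for the barrier in electronic energy above the separated molecules at ωB97M-V/def2-TZVP//B3LYP-D3(BJ)/def2-SVP in the gas phase lies 1.6 kcal/mol under the calculated value and counts as a hit.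

You asked what the word means, so hold the geometries fixed and change only the level of theory. One saddle point then carries several numbers. On the geometries optimised at B3LYP-D3(BJ)/def2-SVP, the saddle point's and those of the minima on both sides, the barrier in electronic energy above the separated molecules in the gas phase comes to 20.4 kcal/mol at B3LYP-D3(BJ)/def2-SVP, 29.0 kcal/mol at B3LYP/6-31G(d), 18.4 kcal/mol at PBE0-D3(BJ)/def2-SVP, 21.5 kcal/mol at PBE0-D3(BJ)/def2-TZVP and 26.6 kcal/mol at ωB97M-V/def2-TZVP.

Each of these can be set against the level that produced the geometries. Take the changes in turn. To begin, in electronic energy in the gas phase, the change from B3LYP-D3(BJ)/def2-SVP to B3LYP/6-31G(d)//B3LYP-D3(BJ)/def2-SVP raises the barrier, counted from the separated molecules, by 8.6 kcal/mol. Next, in electronic energy in the gas phase, the change from B3LYP-D3(BJ)/def2-SVP to PBE0-D3(BJ)/def2-SVP//B3LYP-D3(BJ)/def2-SVP lowers the barrier, counted from the separated molecules, by 2.0 kcal/mol. Finally, in electronic energy in the gas phase, the change from B3LYP-D3(BJ)/def2-SVP to PBE0-D3(BJ)/def2-TZVP//B3LYP-D3(BJ)/def2-SVP raises the barrier, counted from the separated molecules, by 1.1 kcal/mol.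

That leaves the question of where the step leads. The step shows a reaction energy of -22.0 kcal/mol in electronic energy between the minima at the two ends of the path at B3LYP-D3(BJ)/def2-SVP in the gas phase. It shows a reaction energy of -23.8 kcal/mol in electronic energy between the minima at the two ends of the path at ωB97M-V/def2-TZVP//B3LYP-D3(BJ)/def2-SVP in the gas phase. It also shows a reaction energy of -27.2 kcal/mol in electronic energy between the separate, relaxed molecules of the two sides at ωB97M-V/def2-TZVP//B3LYP-D3(BJ)/def2-SVP in the gas phase. The blind forecast of -15.0 kcal/mol for the reaction energy in electronic energy between the separate, relaxed molecules of the two sides at ωB97M-V/def2-TZVP//B3LYP-D3(BJ)/def2-SVP in the gas phase lies 12.2 kcal/mol over the calculated value.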